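How high is the barrier to turning the amide bond in this molecule? The structure is `c1cc([c:1]([NH:7][C:4]([C:3](=[O:2])c2c[nH]c3c2cccc3)=[O:5])cc1)C`. The moving part is C4-N7, which joins the amide carbonyl carbon C4 to N7. N7 carries H7 and, through C1, an aryl ring with a methyl group on the ring carbon beside C1. C4 also bonds to the ketone carbon C3, which bears O2 and an indole ring. The motion is a rotation around the bond from carbon to nitrogen in an N-aryl amide. In the form it leaves H7 stands on the side of O5, and in the form it reaches C1 does. The source of structures and energies is a neural network potential, OrbMol v2.

The forecaster began from the partial double character of C4-N7, reasoning that a turn broke the overlap of the nitrogen lone pair with the C4 carbonyl. With H7 on the side of O5, the aryl ring sat beside the ketone carbon C3, and the forecaster took this as the less favoured arrangement, crowded further by the ortho methyl group, which pushed the ring out of the amide plane. The other form placed H7 near O2 for a weak contact and let the ring lie closer to the amide plane, with its unsubstituted ortho edge near O5, and the step was therefore judged downhill. The neighbouring ketone was thought to strengthen donation from nitrogen into C4, while the aryl ring competed for the same electrons and the bulky ends destabilised both flat forms somewhat. The forecaster estimated the barrier from the stable end first and then subtracted the downhill step to reach the figure from the start. At the saddle point, N7 was pictured as pyramidal, with its lone pair out of overlap with C4, and the axis as stretching toward a single bond, held slightly short of a full amine-type length by the electron-poor acyl carbon.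

The energies come first. Numbers mean gas-phase electronic energy, counted from the starting form. The turn about C4-N7 meets a 17.3 kcal/mol barrier, with 22.9 kcal/mol for the reverse step. The path began from one initial conformer. The end lies 5.6 kcal/mol below the start. The guess for the barrier, 12.0 kcal/mol, proved 5.3 kcal/mol too low. For the end minus the start the guess stood at -6.0 kcal/mol, 0.4 kcal/mol too low.

The geometry along the path follows, beginning at the axis. C4-N7 is 1.36 Å in the form it leaves, 1.43 Å in the transition structure and 1.35 Å in the form it reaches. For the axis at the saddle point the guess, 1.43 Å, equals what was computed. The potential imitates ωB97M-V/def2-TZVPD. At the transition state the torsion O5-C4-N7-H7 comes to 71°; it is about 5° in the form it leaves and about -175° in the form it reaches. The torsion O5-C4-N7-C1 moves from about -170° in the form it leaves to -61° at the saddle point and to about -5° in the form it reaches. At the saddle point both groups on N7 lean toward O5, one on each face of the carbonyl plane. The total of the bond angles around N7 moves from 360° through about 340° in the transition structure to 359°. C4-O5 measures 1.20 Å in the transition structure, against 1.22 Å in the form it leaves and 1.22 Å in the form it reaches. In the form it leaves the contact H7···O2 is 3.8 Å, at the transition state 3.5 Å, in the form it reaches 2.1 Å.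

The rest of the molecule enters next. The group joined through C1-N7 turns as well. A turn about C4-C3 comes with the motion. The tilt about C4-C3, counted from flat, moves from about 50° through about 35° at the saddle to about 5°. Just one of the two paths over the top was followed.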